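What happens to this four-membered ring when it opens, and how high is the barrier?

Let us begin with the drawing, and with the groups on its reacting atoms: `C[C:5]1=[C:2](C)[CH:1](O)[C:6]1=O>>C[C:5](=[C:6]=O)/[C:2](C)=[CH:1]/O`.

What changes in this step is this: a carbon-carbon bond breaks, two carbon-carbon single bonds become double bonds and a carbon-carbon double bond becomes a single bond; the class of this step holds steps that start from one molecule, taken from a public data set and computed anew, that share one pattern of such changes with it. In the steps of one class the same bonds change and the same ones share an atom; the members have at most 10 non-hydrogen atoms.

The reactant is a cyclobutenone, a four-membered carbon ring that runs C5, C2, C1, C6. C1 is the saturated ring carbon, and it bears one hydrogen and a hydroxyl group. Its neighbour C6 is the ketone carbon, which carries the doubly bonded oxygen and is also bonded to C5. C2 and C5 each bear a methyl group and are joined by the ring's double bond, so the hydroxyl-bearing carbon and the ketone carbon are the two ring atoms that lie opposite that pair.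

C1-C6 breaks. C1-C2 rises to a double bond. C2-C5 drops to a single bond. C6-C5 rises to a double bond.

The product is an open chain. At one end stands a ketene unit, in which C6 now bears its oxygen and C5 by double bonds. At the other end stands an enol, in which C1 now bears its hydrogen and hydroxyl group on a double bond to C2, with the hydroxyl group trans to C5 as drawn.

One level throughout, B3LYP-D3(BJ)/def2-SVP, gas phase, geometries and harmonic frequencies included; in this class one molecule passes through the saddle point; each barrier is taken from the minimum at the reactant end of the path. At absolute zero the vibrations still hold energy, the zero-point energy; its change up to the saddle point corrects the electronic barrier. This step's barrier is 24.0 kcal/mol in electronic energy and 22.3 kcal/mol with zero-point energy: a correction of -1.7 kcal/mol. In the 35 steps counted for this class the median correction is -1.6 kcal/mol, four in five from -2.1 kcal/mol to -1.2 kcal/mol; this step's correction lies inside that range. A margin of 0.5 kcal/mol around the electronic barrier less 1.6 kcal/mol took in at least four in five of these steps: keep it for a further step. Checked on this step itself: 22.4 kcal/mol from the rule, 22.3 kcal/mol from the calculation, a distance of 0.1 kcal/mol, inside the margin.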